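`CO[C:4](C)=[C:6]=O.FC(F)(F)c1ccc([CH:2]=[O:3])cc1`

C4 carries a methoxy group and a methyl group and is doubly bonded to C6, which in turn is doubly bonded to its own oxygen. C2 carries one hydrogen, is doubly bonded to O3, and sits on a benzene ring with a trifluoromethyl group at the opposite ring position.

What do the structures do to each other? The step as drawn is `CO[C:4](C)=[C:6]=O.FC(F)(F)c1ccc([CH:2]=[O:3])cc1>>CO[C@:4]1(C)[C:6](=O)[O:3][C@H:2]1c1ccc(C(F)(F)F)cc1`. As drawn, from left to right, this step is a [2+2] cycloaddition of a ketene with a carbonyl compound to a beta-lactone. The new bonds are C4-C2 and C6-O3, while C4-C6 and C2-O3 each drop to a single bond. The product holds a four-membered ring.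

What might one foresee from this alone? The methoxy group and the trifluoromethyl group should pair up and ease the step somewhat. The forecaster reasoned that forming the ring would still demand distortion, since the carbonyl carbon would have to pyramidalise and the ketene unit would have to bend. The forecaster argued that two double bonds would each give up one bond and two strong single bonds would take their place. It expected the ring and the quaternary C4 to take back part of that gain.

How high is the barrier, then? Throughout, energies are given in electronic energy at ωB97M-V/def2-TZVP//B3LYP-D3(BJ)/def2-SVP in the gas phase, unless something else is named, and a barrier is counted from the separated molecules. The calculation assigns this step a barrier in electronic energy above the separated molecules at ωB97M-V/def2-TZVP//B3LYP-D3(BJ)/def2-SVP in the gas phase that comes to 14.8 kcal/mol. The blind forecast of 24.0 kcal/mol for the barrier in electronic energy above the separated molecules at ωB97M-V/def2-TZVP//B3LYP-D3(BJ)/def2-SVP in the gas phase was 9.2 kcal/mol too high.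

Does that number survive a change in the kind of energy? Next in line stands a barrier in electronic energy with zero-point energy above the separated molecules at ωB97M-V/def2-TZVP//B3LYP-D3(BJ)/def2-SVP in the gas phase that comes to 16.1 kcal/mol. Enthalpy brings a barrier in enthalpy above the separated molecules at ωB97M-V/def2-TZVP//B3LYP-D3(BJ)/def2-SVP in the gas phase that comes to 15.5 kcal/mol. The free energy comes as a barrier in free energy (harmonic, 1 atm) above the separated molecules at ωB97M-V/def2-TZVP//B3LYP-D3(BJ)/def2-SVP in the gas phase that comes to 29.1 kcal/mol. The treatment of the low modes leads to a barrier in free energy (low modes after Grimme, 1 atm) above the separated molecules at ωB97M-V/def2-TZVP//B3LYP-D3(BJ)/def2-SVP in the gas phase that comes to 30.3 kcal/mol.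

What remains is the reference of those free energies. The standard state of a free energy names the reference at which each species is counted: a pressure for a gas, a concentration for dissolved molecules. On the concentration scale the harmonic treatment offers a barrier in free energy (harmonic, 1 M) above the separated molecules at ωB97M-V/def2-TZVP//B3LYP-D3(BJ)/def2-SVP in the gas phase that comes to 27.2 kcal/mol. The low-mode treatment offers a barrier in free energy (low modes after Grimme, 1 M) above the separated molecules at ωB97M-V/def2-TZVP//B3LYP-D3(BJ)/def2-SVP in the gas phase that comes to 28.4 kcal/mol.

From where else could the count begin? The saddle point then carries a barrier in electronic energy above the complex of the two partners at ωB97M-V/def2-TZVP//B3LYP-D3(BJ)/def2-SVP in the gas phase that comes to 22.0 kcal/mol. The free-energy counterpart is a barrier in free energy (low modes after Grimme, 1 atm) above the complex of the two partners at ωB97M-V/def2-TZVP//B3LYP-D3(BJ)/def2-SVP in the gas phase that comes to 23.2 kcal/mol.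

Where does the step lead? The path ends with a -35.2 kcal/mol reaction energy in electronic energy between the minima at the two ends of the path at ωB97M-V/def2-TZVP//B3LYP-D3(BJ)/def2-SVP in the gas phase. The geometry level gives a -29.3 kcal/mol reaction energy in electronic energy between the minima at the two ends of the path at B3LYP-D3(BJ)/def2-SVP in the gas phase. The two sides show a -42.4 kcal/mol reaction energy in electronic energy between the separate, relaxed molecules of the two sides at ωB97M-V/def2-TZVP//B3LYP-D3(BJ)/def2-SVP in the gas phase. For the reaction energy, the blind forecast of -30.0 kcal/mol for the reaction energy in electronic energy between the separate, relaxed molecules of the two sides at ωB97M-V/def2-TZVP//B3LYP-D3(BJ)/def2-SVP in the gas phase was 12.4 kcal/mol too high.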